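The diene `[CH2:7]=[CH:2][C:6](=[CH2:1])C#N` carries a cyano group on C6, one of its two inner carbons; the other inner carbon, C2, bears only hydrogen, and the two ends, C1 and C7, are methylene groups. The partner `[CH2:3]=[CH:8]C=O` has an aldehyde group on C8, while C3 is an unsubstituted methylene end. In the product `N#CC1=CC[C@H](C=O)CC1` a six-membered carbocycle has been closed, with the cyano group on a ring carbon of the remaining double bond and the aldehyde group on a saturated ring carbon. Reading the labelled reaction `N#C[C:6]([CH:2]=[CH2:7])=[CH2:1].O=C[CH:8]=[CH2:3]>>N#C[C:6]1=[CH:2][CH2:7][C@H:8](C=O)[CH2:3][CH2:1]1` atom by atom gives the bookkeeping. C7-C8 forms and C1-C3 forms. C2-C6 rises to a double bond. C7-C2 drops to a single bond, C6-C1 drops to a single bond, and C8-C3 drops to a single bond. The aldehyde-bearing carbon C8 is thus joined to C7, the diene end next to C2, and the methylene C3 is joined to C1, the end next to the cyano-bearing C6. At the saddle point the reacting atoms form a ring of six atoms, with the diene s-cis and the approach exo. The saddle point and the minima on both sides of it were optimised at B3LYP-D3(BJ)/def2-SVP in the gas phase; every other level enters as a single point on these structures. How high is the barrier of this step, and by how much does its value differ when another level is applied to the same structures? What does each of the two other levels do to it, and in which direction? A convention is needed here: energies are given in electronic energy at B3LYP-D3(BJ)/def2-SVP in the gas phase, unless something else is named, and a barrier is counted from the separated molecules. The shifts come before the barriers themselves. For the one level, set against B3LYP-D3(BJ)/def2-SVP, PBE0-D3(BJ)/def2-SVP//B3LYP-D3(BJ)/def2-SVP lowers the barrier, counted from the separated molecules, by 1.9 kcal/mol, both in electronic energy in the gas phase. For the other, set against B3LYP-D3(BJ)/def2-SVP, ωB97M-V/def2-SVP//B3LYP-D3(BJ)/def2-SVP raises the barrier, counted from the separated molecules, by 4.7 kcal/mol, both in electronic energy in the gas phase. As for the barriers in the same order of levels, keeping the structures of the saddle point and of the minima on both sides as B3LYP-D3(BJ)/def2-SVP gave them, the barrier in electronic energy above the separated molecules in the gas phase is 9.0 kcal/mol at B3LYP-D3(BJ)/def2-SVP, 7.1 kcal/mol at PBE0-D3(BJ)/def2-SVP and 13.6 kcal/mol at ωB97M-V/def2-SVP.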